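What would somebody think on first seeing `C/C=[CH:3]\[NH:5][C:1](=O)[OH:8]` set beside `C/C=[CH:3]\[OH:8]` and `[NH:5]=[C:1]=O`? The forecaster pictured a four-membered ring of C1, N5, C3 and O8 at the transition state. It reasoned that the nitrogen lone pair would begin to push into the bond to C1 there.

Which bonds have to change? In the reactant, N5 is bonded to the vinylic carbon C3 and to the carboxyl carbon C1, and C1 bears the hydroxyl oxygen O8. In the products, O8 sits on C3 and N5 keeps only C1 as a carbon neighbour. So C3-O8 forms, N5-C3 breaks and C1-O8 breaks. The labelled reaction is `C/C=[CH:3]\[NH:5][C:1](=O)[OH:8]>>C/C=[CH:3]\[OH:8].O=[C:1]=[NH:5]`.

How high did the forecaster think the climb would be? The forecaster reasoned that a ring of four atoms would give poor orbital overlap. It thought that the vinylic bond from nitrogen to C3 would be strengthened by conjugation of the lone pair with the alkene. The forecaster argued that the new bond would have to form at a trigonal, unsaturated carbon with no help from a transfer of an acidic hydrogen. The methyl group on the other alkene carbon was expected to change little. On all this the forecaster concluded that the barrier should be high.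

Where did it place the transition state? The forecaster judged that the saddle point would be central. It expected the breaking bond from C1 to O8 to be stretched, and it expected the forming bond from C3 to O8 to be long still.

What does the geometry of the saddle point look like? The reacting atoms form a ring of four atoms, and the calculation gives 1.71 Å for C3-O8 and 1.89 Å for N5-C3 and 1.60 Å for C1-O8 at the transition state.

How far has each bond changed there? A word on the terms: by bond order is meant the Wiberg bond order in the IAO basis, by charge the IAO charge, at B3LYP-D3(BJ)/def2-SVP on the data set's geometries. The calculation gives a bond order of 0.56 for C3-O8 at the transition state, a bond order of 0.47 for N5-C3 and a bond order of 0.61 for C1-O8. For the fourth side of the ring it gives a bond order of 1.48 for N5-C1. On the two breaking bonds: the bond order of C1-O8 at the transition state, 0.61, is larger than that of N5-C3, 0.47. In shares of the change: C3-O8 has made 52% of its change in bond order at the transition state, and N5-C3 has made 54% of its change in bond order. For the remaining bond, C1-O8 has made 42% of its change in bond order. Over the three, on average the three forming and breaking bonds stand at 49% of their change in bond order.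

How is the charge spread over the ring? The calculation puts a charge of 0.10 e on C3 and a charge of -0.47 e on N5. On the other two corners it puts a charge of 0.54 e on C1 and a charge of -0.42 e on O8.

What are the energies, and whose are they? For what comes next, the level is B3LYP-D3/TZVP in the gas phase and the energies are given in electronic energy, unless something else is named; a barrier is counted from the reactant as the data set optimised it on its own. The saddle point and the energies, at B3LYP-D3/TZVP, come from the RGD1 data set, which assigned the saddle point to this reaction with a trained classifier and reports no path followed from it at a DFT level; ours, on the data set's geometries, are the bond orders and charges, at B3LYP-D3(BJ)/def2-SVP.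

How high is the barrier? The calculation gives an 86.6 kcal/mol barrier in electronic energy at B3LYP-D3/TZVP in the gas phase (above the reactant as the data set optimised it on its own).

Where do the two products stand? The calculation gives a reaction energy of 26.5 kcal/mol in electronic energy at B3LYP-D3/TZVP in the gas phase (between the molecules of the two sides, each as the data set optimised it on its own).

And the way back? For the reverse reaction the calculation gives a reverse barrier of 60.1 kcal/mol in electronic energy at B3LYP-D3/TZVP in the gas phase (above the separate products, each as the data set optimised it on its own).

What became of the forecast, item by item? On the barrier: the blind forecast of 46.0 kcal/mol for the barrier in electronic energy at B3LYP-D3/TZVP in the gas phase (above the reactant as the data set optimised it on its own) lies 40.6 kcal/mol under the calculated value.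

On the position of the saddle point: the blind forecast that the transition state would be central holds: the saddle point is central.

On the forming bond: the blind forecast of 2.00 Å for C3-O8 at the transition state is 0.29 Å longer than the calculated value.

On the bond between the carboxyl carbon and the hydroxyl oxygen: the forecast of 1.90 Å for C1-O8 is 0.30 Å longer than the calculated value.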